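Let us put the structures on the board. The benzyl member is `O=[C:2]=[C:8](F)F.FC(F)(F)[C:6]#[C:4]Cc1ccccc1>>O=[C:2]1[C:8](F)(F)[C:6](C(F)(F)F)=[C:4]1Cc1ccccc1`. The trifluoromethoxy member is the same reaction with `FC(F)(F)[C:6]#[C:4]OC(F)(F)F` as the alkyne partner. In both, the partner `O=[C:2]=[C:8](F)F` brings two fluorines on C8, and the alkyne carries a trifluoromethyl group on C6. Two bonds form, C8-C6 and C2-C4, while C8-C2 drops to a single bond and C6-C4 drops to a double bond. The product holds a four-membered ring. The one change is the group on C4: a benzyl group in one member, a trifluoromethoxy group in the other. C4 gains a bond, C2-C4, and the varied group stands directly on it. What does this change do to the barrier? Which new bond does it touch, and where does the step end?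

Let us fix the energies. What follows is electronic energy at ωB97M-V/def2-TZVP on geometries from B3LYP-D3(BJ)/def2-SVP in the gas phase, with each barrier counted from the complex of the two partners, wherever nothing else is named. On the barrier itself, from the trifluoromethoxy member to the benzyl member the barrier in electronic energy above the complex of the two partners at ωB97M-V/def2-TZVP//B3LYP-D3(BJ)/def2-SVP in the gas phase goes down by 1.3 kcal/mol, from 17.0 kcal/mol to 15.7 kcal/mol.

Now we look at each transition state. The charges are IAO charges and the bond orders are of Wiberg's kind, in the IAO basis, at B3LYP-D3(BJ)/def2-SVP. The varied group stands on C4. The bond to ask about next is C2-C4. How far has it come in each member? C2-C4 has made 31% of its change in bond order at the transition state of the trifluoromethoxy member, and C2-C4 has made 36% of its change in bond order at the transition state of the benzyl member. Which of the two new bonds has come further in each member? At the transition state of the trifluoromethoxy member, C2-C4 is further along than C8-C6, and at the transition state of the benzyl member, C8-C6 is less advanced than C2-C4. Then we turn to C8-C6 and the atoms of the partner. The two members are about the same in the share of its change in bond order that C8-C6 has made, the charge on C8 and the charge on C2, all at the transition state.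

Now the alkyne carbons themselves. Starting at the carbon that bears the varied group, the charge on C4 at the transition state of the benzyl member, 0.06 e, is more negative than that at the transition state of the trifluoromethoxy member, 0.20 e. At its neighbour, which bears the trifluoromethyl group, the charge on C6 at the transition state of the benzyl member, -0.05 e, is more positive than that at the transition state of the trifluoromethoxy member, -0.10 e.

Where on the path do these structures stand? The transition state is early in both members. Where does the step end? The reaction energy in electronic energy between the minima at the two ends of the path at ωB97M-V/def2-TZVP//B3LYP-D3(BJ)/def2-SVP in the gas phase for the benzyl member, -68.5 kcal/mol, is higher than that for the trifluoromethoxy member, -78.5 kcal/mol. The calculation also gives a barrier of 14.0 kcal/mol in electronic energy above the complex of the two partners at B3LYP-D3(BJ)/def2-SVP in the gas phase for the trifluoromethoxy member, and beside it a barrier of 13.5 kcal/mol in electronic energy above the complex of the two partners at B3LYP-D3(BJ)/def2-SVP in the gas phase for the benzyl member.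

Does the charge on C6 go along with the barrier in this pair?

In this pair the lower barrier in electronic energy above the complex of the two partners at ωB97M-V/def2-TZVP//B3LYP-D3(BJ)/def2-SVP in the gas phase goes with the less negative charge on C6 at the transition state.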